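Student: Which bonds have to be made and broken in `Fc1ccccc1[C:7]#[N+:6][S-:4].C[C:5]#[C:9]CO>>C[c:5]1[c:7](-c2ccccc2F)[n:6][s:4][c:9]1CO`, named by their atom labels?

Tutor: C7-C5 and S4-C9 are the two bonds that form, and no bond breaks outright. The step drawn here, read from left to right, is a 1,3-dipolar cycloaddition of a nitrile sulfide to an alkyne. Take the left-hand molecule, `Fc1ccccc1[C:7]#[N+:6][S-:4]`, as the place to start. Its reacting chain runs from C7 through N6 to S4: a triple bond ties C7 to N6, N6 carries a formal positive charge, and S4 carries a formal negative charge. S4 has no other partner in the drawing. C7 bears a benzene ring with a fluorine on the ring carbon next to the point of attachment. The other molecule, `C[C:5]#[C:9]CO`, is an alkyne with its triple bond between C5 and C9. C5 bears a methyl group, and C9 bears a hydroxymethyl group, a methylene carbon carrying a hydroxyl. The pairing of the ends is specific: C7 meets the methyl-bearing C5, and S4 meets the hydroxymethyl-bearing C9. The product, `C[c:5]1[c:7](-c2ccccc2F)[n:6][s:4][c:9]1CO`, is neutral as drawn and contains a five-membered ring of S4, N6, C7, C5 and C9. C7-N6 and C5-C9, each drawn as a triple bond on the left, are ring bonds on the right.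

Every barrier here is an electronic energy at B3LYP-D3(BJ)/def2-SVP; the zero of every barrier is the separated molecules; no structure was relaxed in a solvent model: each such model acts on the gas-phase geometries as they are. In the gas phase this step's barrier is 8.1 kcal/mol; in a conductor-like polarizable continuum model of acetonitrile it is 10.2 kcal/mol; the shift with the change of medium is +2.1 kcal/mol. In the class as counted, 413 steps, eight of ten shifts lie from +1.9 kcal/mol to +3.8 kcal/mol, around a median of +2.5 kcal/mol; this step, itself counted, lies within that span. Should a further step of the class come up, add 2.5 kcal/mol to the value in the gas phase, and the result estimates that step's barrier in the conductor-like model of acetonitrile, the margin being 1.3 kcal/mol (so far does the span reach from its median); the margin tells how well the one medium's barrier can stand in for the other's, nothing on the continuum model's accuracy; more than half of the median shift is margin here (1.3 kcal/mol of 2.5 kcal/mol): the direction carries to a further step, the size much less so. Carried out on this step, the rule gives 8.1 kcal/mol plus 2.5 kcal/mol, that is 10.6 kcal/mol, while the conductor-like model of acetonitrile gives 10.2 kcal/mol; the gap, 0.4 kcal/mol, lies inside the margin; with nothing added the gap would be 2.1 kcal/mol.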